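Here are the bonds to make and break in `COC[C:1](=[O:5])[Si:3](C)(C)C>>COC[C:1][O:5][Si:3](C)(C)C`: Si3-O5 forms and Si3-C1 breaks. The step drawn here, read from left to right, is a 1,2-shift of silicon from carbon to oxygen in an acylsilane. C1-O5 drops to a single bond in the same step.

Start at C1, the carbonyl carbon of the reactant. It has three neighbours as drawn: O5, joined to it by the double bond; Si3; and the methylene carbon of a methoxymethyl group. O5 is a terminal oxygen in the reactant, bonded to C1 alone. Si3 has four bonds to carbon: one to C1 and three to methyl groups. Those three methyl groups are bystanders in the drawing, and each stays on Si3 on both sides of the arrow. The methoxymethyl group is the other bystander. Its methylene carbon stays on C1, and its ether oxygen lies one carbon away from C1 and carries a methyl group. That ether oxygen has no label, and none of its bonds change. No hydrogen changes place in the step, and neither side of the arrow holds a ring or a formal charge.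

What is new in the product is the link from C1 through O5 to Si3. O5 now bears C1 and Si3. Si3 keeps four bonds, to its three methyl groups and to O5. C1 is left with two neighbours, O5 and the methylene carbon, and has no hydrogen on it. It is drawn as a neutral carbene carbon, and the product is a siloxycarbene.

Barriers from the reactant at its lowest located minimum, in electronic energy, in the gas phase, on geometries optimised at B3LYP-D3(BJ)/def2-SVP. This step's barrier reads 39.7 kcal/mol at B3LYP-D3(BJ)/def2-SVP and 32.1 kcal/mol at ωB97M-V/def2-TZVP, a move by -7.6 kcal/mol. The 41 steps of its class computed alike show -6.8 kcal/mol in the median for that change, eight of ten between -7.7 kcal/mol and -6.7 kcal/mol: this step lies inside that span. What to allow for on a next step of this class computed alike: 0.9 kcal/mol around the barrier at B3LYP-D3(BJ)/def2-SVP with the class's median added, as in eight of ten or more of these steps. For this step too the sum came within the allowance: 32.9 kcal/mol, 0.8 kcal/mol from its barrier at ωB97M-V/def2-TZVP; taken as it is, the barrier at B3LYP-D3(BJ)/def2-SVP misses that at ωB97M-V/def2-TZVP by 7.6 kcal/mol; this step is one of the 41 steps counted.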